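What has to be made and what has to be broken in `[H]/[N:4]=[N:7]/[C:8](=C)[CH2:3]C>>[H]/[N:4]=[N+:7](/[C-:8]=C)[CH2:3]C`, and how much does the barrier of this step depend on the kind of calculation behind it?

C3-N7 has to be made and C3-C8 has to be broken. In this step a carbon-nitrogen bond forms and a carbon-carbon bond breaks; the steps of its class, steps that start from one molecule, taken from two public data sets and computed anew, all share this pattern of bonds between the same elements. The class takes in which changing bonds share an atom and leaves out all else in a structure; in size the members go up to 10 non-hydrogen atoms.

Now let us look at the reactant patiently, one atom at a time. It is a neutral, open-chain diazene: N4 carries a hydrogen and is joined by a double bond to N7, and N7 is joined by a single bond to C8. C8 is a carbon of an alkene: it holds a terminal methylene through a double bond, and it holds C3 through a single bond. C3 is a methylene carbon that carries a methyl group, so the reactant has an ethyl group on C8. The ethyl group is the unit that changes place. At the saddle point C3, C8 and N7 form a three-membered ring, and N4 lies outside it. In the product the new bond joins C3 to N7, so N7 bears the ethyl group and a formal positive charge, and C8, left with N7 and its terminal methylene, bears a formal negative charge.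

Gas phase, electronic energies, barriers from the minimum at the reactant end of the path; the geometries come from B3LYP-D3(BJ)/def2-SVP. 82.9 kcal/mol at B3LYP/def2-SVP, 83.0 kcal/mol at B3LYP-D3(BJ)/def2-SVP: this step's barrier moves by +0.1 kcal/mol between the two. That move has a median of -0.3 kcal/mol in its class (297 steps computed alike) and runs from -1.0 kcal/mol to +0.4 kcal/mol in eight of ten: this step lies inside that span. In the median the class hardly moves, by -0.3 kcal/mol: what matters is the allowance; for a next step computed alike expect the barrier at B3LYP-D3(BJ)/def2-SVP within 0.7 kcal/mol of its barrier at B3LYP/def2-SVP plus the class's median: the sum lay that near in eight of ten or more of the steps counted. Taken as it is, this step's barrier at B3LYP/def2-SVP misses the one at B3LYP-D3(BJ)/def2-SVP by 0.1 kcal/mol; once the median is added the distance is 0.4 kcal/mol (the sum: 82.6 kcal/mol): within the allowance; here the barrier at B3LYP/def2-SVP taken as it is lies nearer than the sum. This step belongs to the 297 steps counted.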